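`Br[C:6]([CH:1]=[CH2:4])=[CH2:3].CC[CH:8]=[O:7]`

Six atoms make up the ring in which the bonds change, on the exo approach: C3, C6, C1 and C4 of the diene, and C8 and O7 of the aldehyde. The whole reaction, with these labels on the reacting atoms, is `Br[C:6]([CH:1]=[CH2:4])=[CH2:3].CC[CH:8]=[O:7]>>CC[C@H:8]1[CH2:3][C:6](Br)=[CH:1][CH2:4][O:7]1`. The diene is `C=CC(=C)Br`, labelled `Br[C:6]([CH:1]=[CH2:4])=[CH2:3]`. Its carbon chain runs C3, C6, C1, C4, with a double bond at each end of the chain. The bromine atom stands on C6, one of the two inner carbons; C1, the other inner carbon, carries one hydrogen, and C3 and C4 are the two methylene ends. The aldehyde is propanal, `CCC=O`, labelled `CC[CH:8]=[O:7]`. Its carbonyl carbon C8 carries one hydrogen and an ethyl group, and O7 is the carbonyl oxygen.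

Two new bonds close the ring. C3-C8 forms between the methylene end attached to the bromine-bearing carbon and the carbonyl carbon, and C4-O7 forms between the other methylene end and the carbonyl oxygen. Of the three double bonds drawn in the two reactants, C3-C6 drops to a single bond, C1-C4 drops to a single bond and C8-O7 drops to a single bond. C6-C1 rises to a double bond.

The product is `CC[C@H]1CC(Br)=CCO1`, labelled `CC[C@H:8]1[CH2:3][C:6](Br)=[CH:1][CH2:4][O:7]1`, a six-membered ring with one oxygen atom in it. Read round the ring from O7, the atoms are C8, C3, C6, C1 and C4, and C4 is attached to O7 again. The ethyl group remains on C8, which is now a stereocentre, drawn in one configuration, between O7 and the ring methylene C3. The bromine atom remains on C6, at one end of the ring double bond, and C1 with its one hydrogen is the other end. C3 alone separates the carbon bearing the ethyl group from the carbon bearing the bromine atom.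

As drawn, this reaction is a hetero-Diels-Alder reaction of a diene with a heterodienophile; a card of that class is counted over 54 such reactions that we have computed ourselves, each with a path that joins its two ends; all of them are computed here along the path that takes the exo approach, form pairings other than those of a cyclopentadiene, a furan, butadiene or a 1-substituted open-chain diene with an aliphatic aldehyde, and have 7 to 10 non-hydrogen atoms in all. Energies are electronic energies at ωB97M-V/def2-TZVP//B3LYP-D3(BJ)/def2-SVP in the gas phase; a barrier counts from the separated molecules. Eight of ten barriers of the card lie between 19.9 kcal/mol and 29.4 kcal/mol; the median is 22.3 kcal/mol. How far such an estimate carries, the members show: left out in turn and given the median of the others, they are missed by 2.8 kcal/mol on the mean; for 52% of them the estimate lies within two kcal/mol. The card's estimate for this reaction, made without it, comes to 22.3 kcal/mol. The barrier from the calculation itself is 27.1 kcal/mol. That lies inside the span of the card's middle eight tenths. At 4.8 kcal/mol too low, the estimate's miss is larger than the card's mean error of 2.8 kcal/mol. At the saddle point, for C3-C8 eight of ten of the card's reactions have 1.74 Å to 2.08 Å, the card estimates 1.95 Å, and the calculation gives 2.07 Å; for C4-O7 eight of ten of the card's reactions have 2.00 Å to 2.30 Å, the card estimates 2.19 Å, and the calculation gives 2.03 Å. The saddle point is central, judged by how far the bond changes have come.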